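`C[C:2]#[N+:1][S-:5].c1csc([CH:6]=[O:4])c1`

Bonds to make: C2-O4 and S5-C6, in `C[C:2]#[N+:1][S-:5].c1csc([CH:6]=[O:4])c1>>C[C:2]1=[N:1][S:5][C@H:6](c2cccs2)[O:4]1`. Bonds to break outright: none, since every connection drawn in the two partners is still there in the product. What changes besides the two new bonds is bond multiplicity: C2-N1 is drawn triple on the left and double on the right, and O4-C6 drops to a single bond.

Left partner: a short open chain, methyl carbon, then C2, N1 and S5. N1 carries a formal plus charge and S5 a formal minus charge. C2 bears the methyl group and is otherwise bonded to N1 alone. S5 is the end of the chain, with N1 as its one neighbour. Right partner: an aldehyde on a thiophene ring. C6 bears one hydrogen, the doubly bonded O4 and the ring, attached through the ring carbon next to the ring sulfur. O4 is terminal, bonded to C6 alone.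

The step drawn here, read from left to right, is a 1,3-dipolar cycloaddition of a nitrile sulfide to a carbonyl group.

Now the account, atom by atom. The two ends of the new connection are C2 and S5 on one side, O4 and C6 on the other, with carbon of the chain going to oxygen and sulfur of the chain going to carbon. The product holds a new five-membered ring beside the thiophene ring. Going round the new ring: C2, N1, S5, C6, O4, and back to C2. C2 now has the methyl group, N1 and O4 as neighbours. N1 takes on no new neighbour and stays between C2 and S5, and the formal charges on N1 and S5 are gone from the drawing. S5 goes from chain end to ring member, bridging N1 and C6. O4 goes from terminal atom to ring member, bridging C2 and C6. C6 goes from three neighbours to four: hydrogen, the thiophene ring, O4 and S5. These are four different groups, so C6 is a stereocentre in the product, drawn as one configuration. The methyl group and the thiophene ring are drawn the same on both sides, and the product thus carries two sulfur atoms, S5 in the new ring and the one in the thiophene ring.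

At B3LYP-D3(BJ)/def2-SVP in the gas phase: electronic energies, counted from the complex of the two partners; a bond's progress is the share made of its change in Wiberg bond order between the path's two ends. The barrier comes to 12.2 kcal/mol, the reaction energy to -17.7 kcal/mol. At the saddle point C2-O4 measures 1.89 Å (bond order 0.35) and S5-C6 measures 2.61 Å (bond order 0.34). 35%: so far, on the mean, the two forming bonds have come at the saddle point; over 66 steps of the class, computed alike, the median is 32%, and the middle eight tenths run from 29% to 34%: this step lies at the upper edge of that span, within a point of its end. Halved at the median of their reaction energies, -23.5 kcal/mol, these steps show a median of 31% at the saddle points of the more downhill half and of 32% in the other half: within a point of each other: in this class the two halves do not part; this step is of the less downhill half. Three classes, computed alike and ordered by their median reaction energies, each with that median and, behind it, the median of how far the bonds have come at its saddle points: a hydride shift from boron to carbon in the Lewis adduct of a borane and a carbonyl compound, 238 steps: -37.7 kcal/mol, 9%; this step's class, 66 steps: -23.5 kcal/mol, 32%; a loss of carbon monoxide from a pyrrole-2,3-dione to an imidoylketene, 227 steps: +38.0 kcal/mol, 74%. Within 3 points of the median of this step's class: there lie eight of ten or more of its steps, and so much a next step of the class has to allow for. B3LYP-D3(BJ)/def2-SVP puts this step's reaction energy too high: on the same geometries ωB97M-V/def2-TZVP gives -28.0 kcal/mol. At ωB97M-V/def2-TZVP the median reaction energy for this step's class would be about -36 kcal/mol in place of -23.5 kcal/mol. At ωB97M-V/def2-TZVP the median reaction energy for the loss of carbon monoxide from a pyrrole-2,3-dione to an imidoylketene would be about +29 kcal/mol in place of +38.0 kcal/mol.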